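In `Fc1cccc(-c2c[c:9]([O:10][CH2:6][CH:11]=[CH2:8])[cH:7][cH:2][cH:1]2)c1>>Fc1cccc(C2=C[C:9](=[O:10])[C@H:7]([CH2:8][CH:11]=[CH2:6])[CH:2]=[CH:1]2)c1` one bond has to be made, C7-C8, and one has to be broken, O10-C6. All the other changes in the step are changes of bond order around those two.

Where do these atoms stand in the reactant? O10 is the ether oxygen, held between C9 of a benzene ring and C6, the methylene end of an allyl group. From C6 the chain runs through C11 to the terminal carbon C8, and C11 and C8 share the double bond. C7 is one of the two ring carbons next to C9 and carries a hydrogen. The other one, unlabelled, stands between C9 and the carbon that bears the fluorophenyl group. C7 lies opposite that carbon across the ring, with C2 and C1 on the way round to it.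

What does the new bond join? C7-C8 ties the terminal carbon of the allyl chain to a ring carbon next to the oxygen-bearing one. The allyl group is thus attached at the opposite end of the chain from where it started.

What happens to the remaining bonds? C11-C8 drops to a single bond and C6-C11 rises to a double bond, and C6 becomes the terminal methylene carbon of the allyl group. C9-O10 rises to a double bond, and the ether oxygen becomes a ketone oxygen. In the ring, C7-C9 and C7-C2 each drop to a single bond, and C2-C1 rises to a double bond.

What is left of the benzene ring? In the product `[CH2:6]=[CH:11][CH2:8][C@@H:7]1[CH:2]=[CH:1]C(c2cccc(F)c2)=C[C:9]1=[O:10]`, C7 holds its hydrogen and the allyl group, and it is a stereocentre as drawn. The ring is a cyclohexadienone with its ketone at C9. The fluorophenyl ring takes no part in any of these changes.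

What shape do the reacting atoms take? At the saddle point C6, O10, C9, C7, C8 and C11 form a ring of six atoms, a boat, and C7-C2 and C2-C1 lie outside it.

No structure was relaxed in a solvent: each number there rests on single points at the gas-phase geometries and is set against the gas phase; energies are electronic, at B3LYP-D3(BJ)/def2-SVP, the barrier counted from the minimum at the reactant end of the path; 0.5 kcal/mol or less counts as about the same. The calculation gives the rearrangement a barrier of 37.5 kcal/mol in the gas phase.

The conductor-like model lowers the barrier by 2.1 kcal/mol in acetonitrile and lowers it by 1.1 kcal/mol in toluene. SMD lowers the barrier by 1.6 kcal/mol in acetonitrile and lowers it by 0.8 kcal/mol in toluene. The conductor-like model and SMD lie within 0.5 kcal/mol of each other in the barrier, for each solvent.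

By charge is meant the IAO charge. The labelled atoms are the allyl carbons C6, C11 and C8, the ether oxygen O10 and the ring carbons C9, C7, C2 and C1, and at them C7-C8 forms, O10-C6 breaks, and C9-O10, C6-C11, C7-C9, C11-C8, C7-C2 and C2-C1 change their order. The labelled atoms bear 0.22 e more charge, whatever its sign, at the transition state than at the reactant end of the path. Of every 100 steps computed alike whose labelled atoms bear over 0.10 e more charge, signs aside, at the transition state, acetonitrile in the conductor-like model lowers the barrier in 64, leaves it about the same in 20 and raises it in 16: this step is one of the 64 with the lower barrier; in SMD acetonitrile lowers this step's barrier.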